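The forecaster looked at `C[N:1]=[N+:8]=[N-:7].COC(=O)C[C:6]#[C:2]C>>COC(=O)C[c:6]1[n:1](C)[n:8][n:7][c:2]1C` and thought that neither substituent would conjugate with the triple bond. C2 carries a methyl group, and C6 carries a methylene joined to the ester group. N1 must bond to C6 and N7 must bond to C2.

The step drawn here, read from left to right, is a 1,3-dipolar cycloaddition of an azide to an alkyne.

Partner A is `C[N:1]=[N+:8]=[N-:7]`, which bears N1, N7 and N8, and partner B is `C[C:2]#[C:6]CC(=O)OC`, which bears C2 and C6.

How high should the barrier be? The forecaster reasoned that the alkyne would be electronically neutral and the azide a simple alkyl one. It expected frontier orbital interactions to be weak in both directions, and that the barrier should be high. The forecaster concluded that the loss of translational and rotational freedom in a step joining two molecules would add to the free-energy cost.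

How long should the two forming bonds be at the transition state? The forecaster mistook N7 for the more nucleophilic end, which in an azide is the substituted nitrogen, here N1. It thought that C6 would be slightly more electrophilic than C2, with the nearby ester group pulling inductively, but this is probably mistaken, as such a pull usually makes the far carbon, C2, the more electrophilic one. The forecaster expected a weakly polarized alkyne to give two forming bonds of similar length, with N7-C2 slightly the shorter of the pair.

Where should the transition state lie along the path? The forecaster weighed a strongly exergonic step against the bending that both partners should need. The forecaster expected the forming bonds to be far from their final lengths. It concluded that the transition state would be central.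

Is there one saddle point to look at, then? In the calculation, the path runs in one stage, and the saddle point has a single imaginary frequency of 412i cm-1. Within that mode, of the stretching of the two forming bonds in the imaginary mode, N1-C6 makes up 35%. Read from the other bond, of the stretching of the two forming bonds in the imaginary mode, N7-C2 makes up 65%.

Now the geometry of the saddle point. The optimised structure has an N1-C6 distance of 2.23 Å at the transition state. The forecast of 2.25 Å for N1-C6 came out 0.02 Å too long, which counts as a hit. The second forming bond comes out with an N7-C2 distance of 2.13 Å. The forecast of 2.15 Å for N7-C2 came out 0.02 Å too long, which counts as a hit. Set side by side, N7-C2 at the transition state, 2.13 Å, is shorter than N1-C6, 2.23 Å. For scale, the path ends with an N1-C6 distance of 1.36 Å at the product end of the path and an N7-C2 distance of 1.36 Å.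

By bond order is meant the Wiberg bond order in the IAO basis, by charge the IAO charge, at B3LYP-D3(BJ)/def2-SVP. How far have the bonds come, then? The two forming bonds carry an N1-C6 bond order of 0.26 at the transition state and an N7-C2 bond order of 0.31. Inside the partners the computed structure has an N1-N8 bond order of 1.47, an N8-N7 bond order of 2.08 and a C6-C2 bond order of 2.46. As progress, N1-C6 has covered 21% of the way to its product bond order, and N7-C2 has covered 23% of the way to its product bond order. On average the two forming bonds stand at 22% of their change in bond order. N7-C2 and N1-C6 are about equally far along at the transition state, with a synchronicity of 0.94 at the transition state. On the look of the transition state, the blind forecast that the transition state would be central does not hold: this is an early transition state.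

Which orbital pairing has the narrower gap? Partner A has the HOMO of partner A at -7.0 eV at B3LYP-D3(BJ)/def2-SVP and the LUMO of partner A at -0.8 eV at B3LYP-D3(BJ)/def2-SVP. Partner B has the HOMO of partner B at -6.9 eV at B3LYP-D3(BJ)/def2-SVP and the LUMO of partner B at 0.2 eV at B3LYP-D3(BJ)/def2-SVP. Across the two pairings, the gap from the HOMO of partner B to the LUMO of partner A at B3LYP-D3(BJ)/def2-SVP, 6.1 eV, is smaller than the gap from the HOMO of partner A to the LUMO of partner B at B3LYP-D3(BJ)/def2-SVP, 7.2 eV.

How much charge has crossed between the partners? Partner A has taken up 0.04 e of charge at the transition state, and partner B has given up 0.04 e of charge at the transition state.

What remains is the energy of the step. For all that comes now, the level is ωB97M-V/def2-TZVP//B3LYP-D3(BJ)/def2-SVP in the gas phase, the energies are given in free energy (harmonic, 1 atm) and a barrier is counted from the separated molecules, unless something else is named. Reshaping the partners has its price, and the electronic distortion energy of partner B at B3LYP-D3(BJ)/def2-SVP in the gas phase, 10.8 kcal/mol, is smaller than that of partner A, 19.3 kcal/mol. Set against the interaction between them, the 19.3 kcal/mol of electronic energy to distort partner A, the 10.8 kcal/mol of electronic energy to distort partner B and the electronic interaction energy of -17.3 kcal/mol between them add up to the barrier of 12.8 kcal/mol in electronic energy above the separated molecules at B3LYP-D3(BJ)/def2-SVP in the gas phase. Between the two sides of the arrow the calculation places a reaction energy of -56.1 kcal/mol in free energy (harmonic, 1 atm) between the separate, relaxed molecules of the two sides at ωB97M-V/def2-TZVP//B3LYP-D3(BJ)/def2-SVP in the gas phase. The climb itself comes out as a 34.3 kcal/mol barrier in free energy (harmonic, 1 atm) above the separated molecules at ωB97M-V/def2-TZVP//B3LYP-D3(BJ)/def2-SVP in the gas phase. The blind forecast of 30.0 kcal/mol for the barrier in free energy (harmonic, 1 atm) above the separated molecules at ωB97M-V/def2-TZVP//B3LYP-D3(BJ)/def2-SVP in the gas phase came out 4.3 kcal/mol too low.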